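`F/[CH:8]=[CH:7]/[CH2:6][Si:2](F)(F)F`

I start with what hangs on the three-carbon chain. C6 is a methylene end that carries Si2 with its three fluorines. C7 is the middle carbon, with one hydrogen. C8, at the other end of the double bond, has one hydrogen and, in the fluoro member, a fluorine: `F/[CH:8]=[CH:7]/[CH2:6][Si:2](F)(F)F>>F[C@H:8]([CH:7]=[CH2:6])[Si:2](F)(F)F`.

The same change runs through all eight members. Si2-C8 forms and Si2-C6 breaks, while C6-C7 rises to a double bond and C7-C8 drops to a single bond. The silicon group has walked from one end of the chain to the other, leaving a methylene end behind, and C8 comes out carrying four different groups.

The one thing that varies is the group on C8, sitting directly on the carbon that takes up silicon. Two members put a halogen atom there: the fluoro member above and the chloro member, `F[Si](F)(F)C/C=C/Cl`. Two attach a ring through one of its carbons: the 2-furyl member, `F[Si](F)(F)C/C=C/c1ccco1`, and the 4-methoxyphenyl member, `COc1ccc(/C=C/C[Si](F)(F)F)cc1`. The other four hang on through a single carbon atom outside any ring: methyl, `C/C=C/C[Si](F)(F)F`; tert-butyl, `CC(C)(C)/C=C/C[Si](F)(F)F`; trifluoromethyl, `FC(F)(F)/C=C/C[Si](F)(F)F`; and cyano, `N#C/C=C/C[Si](F)(F)F`.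

As someone who has to choose a substrate, I want to know how high this climb is for each group, and what else changes from member to member along with it. What follows is electronic energy at ωB97M-V/def2-TZVP on geometries from B3LYP-D3(BJ)/def2-SVP in the gas phase wherever nothing else is named, with each barrier counted from the reactant at its lowest located minimum.

Begin by setting a halogen against a ring: the barrier in electronic energy above the reactant at its lowest located minimum at ωB97M-V/def2-TZVP//B3LYP-D3(BJ)/def2-SVP in the gas phase for the 2-furyl member, 47.8 kcal/mol, is lower than that for the fluoro member, 53.2 kcal/mol. Next come the methyl group and the ring with the methoxy group: the barrier in electronic energy above the reactant at its lowest located minimum at ωB97M-V/def2-TZVP//B3LYP-D3(BJ)/def2-SVP in the gas phase for the methyl member, 47.2 kcal/mol, and that for the 4-methoxyphenyl member, 47.9 kcal/mol, are about the same. Then take the two groups whose carbon carries nitrogen or fluorine: the barrier in electronic energy above the reactant at its lowest located minimum at ωB97M-V/def2-TZVP//B3LYP-D3(BJ)/def2-SVP in the gas phase for the cyano member, 47.0 kcal/mol, and that for the trifluoromethyl member, 46.5 kcal/mol, are about the same. The remaining pair puts a plain carbon group beside the second halogen: the barrier in electronic energy above the reactant at its lowest located minimum at ωB97M-V/def2-TZVP//B3LYP-D3(BJ)/def2-SVP in the gas phase for the tert-butyl member, 47.0 kcal/mol, is lower than that for the chloro member, 50.2 kcal/mol. Across all eight, the calculation gives a range of 6.7 kcal/mol between the lowest and the highest value of the barrier in electronic energy above the reactant at its lowest located minimum at ωB97M-V/def2-TZVP//B3LYP-D3(BJ)/def2-SVP in the gas phase in the series.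

Now the geometry at the top of the climb, with silicon on its way between the two end carbons. The bond orders are of Wiberg's kind, in the IAO basis and the charges are IAO charges, at B3LYP-D3(BJ)/def2-SVP. The transition state is central in all eight members. Where does Si2 stand between C6 and C8 with a halogen in place? For the two halogens, Si2-C6 at the transition state of the fluoro member, 2.19 Å, is longer than Si2-C8, 2.14 Å, and Si2-C8 at the transition state of the chloro member, 2.17 Å, and Si2-C6, 2.19 Å, are about the same. With a ring in place, Si2-C8 at the transition state of the 2-furyl member, 2.19 Å, is shorter than Si2-C6, 2.24 Å, and Si2-C6 at the transition state of the 4-methoxyphenyl member, 2.22 Å, is longer than Si2-C8, 2.17 Å. Which of the two bonds to silicon has come further in the ring members? At the transition state of the 4-methoxyphenyl member, Si2-C6 is further along than Si2-C8, and at the transition state of the 2-furyl member, Si2-C6 is further along than Si2-C8.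

That leaves C8 itself, the carbon bearing the group that changes. With a halogen attached, the optimised structures carry a charge of -0.03 e on C8 at the transition state of the fluoro member and a charge of -0.33 e on C8 at the transition state of the chloro member. The two rings come with a charge of -0.31 e on C8 at the transition state of the 2-furyl member and a charge of -0.30 e on C8 at the transition state of the 4-methoxyphenyl member. The two groups built of carbon and hydrogen alone go with a charge of -0.29 e on C8 at the transition state of the methyl member and a charge of -0.29 e on C8 at the transition state of the tert-butyl member. Beside these stand a charge of -0.36 e on C8 at the transition state of the cyano member and a charge of -0.39 e on C8 at the transition state of the trifluoromethyl member.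

Does the charge on C8 at the transition state go along with the barrier in this series?

Among the eight members, in eleven of the fourteen pairs that differ in both, the lower barrier in electronic energy above the reactant at its lowest located minimum at ωB97M-V/def2-TZVP//B3LYP-D3(BJ)/def2-SVP in the gas phase goes with the more negative charge on C8 at the transition state, in the other three with the less negative; in one further pair the barrier differs though that charge does not.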